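The forecaster thought at once of a ring closure in which the three-atom unit of one molecule adds across the carbon-carbon double bond of the other. Let us put the structures on the board before we go through that reasoning: partner A is `CC[C:5](C)=[N+:3]=[N-:6]`, which bears N3, C5 and N6, and partner B is `[CH2:9]=[CH:2]C=O`, which bears C2 and C9. The whole change reads `CC[C:5](C)=[N+:3]=[N-:6].O=C[CH:2]=[CH2:9]>>CC[C@@:5]1(C)[N:3]=[N:6][C@@H:2](C=O)[CH2:9]1`. As drawn, C5 bears a methyl and an ethyl group and is joined to N3, which is joined to the terminal N6. In the other molecule C2 bears the aldehyde group and C9 is the methylene end. C5-C9 forms and N6-C2 forms, and the product `CC[C@]1(C)C[C@H](C=O)N=N1` is a five-membered ring that holds both nitrogen atoms.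

Now the reasoning. The forecaster reasoned that the aldehyde group pulls electron density out of the alkene and that C9 should be its electrophilic end. It reasoned that the two alkyl groups push density into the three-atom unit and that C5 should be its nucleophilic end. The forecaster concluded that C5-C9 would be shorter at the saddle point than N6-C2, with both new bonds expected to be long still. The forecaster judged the two molecules to be electronically well paired, so the climb should stay small in its view. It thought that the alkyl groups on C5 would add some cost on the approach to C9. The forecaster assumed an energy-releasing ring closure, and it inferred that the saddle point would come early on the path.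

We turn to the optimised saddle point, where the reacting atoms form a ring of five atoms with partner B in its s-cis shape. The bond at the carbon end comes first on our board, and the structure shows C5-C9 measuring 2.16 Å at the transition state. The forecast of 2.25 Å for C5-C9 was 0.09 Å too long, which counts as a hit. The contact at the nitrogen end is next, and here we find N6-C2 measuring 2.51 Å. On this second distance, the forecast of 2.60 Å for N6-C2 was 0.09 Å too long, which counts as a hit. For scale we write beside them the finished ring, which has C5-C9 measuring 1.55 Å at the product end of the path and N6-C2 measuring 1.50 Å.

How far have the bonds come by then? A word on the bookkeeping: the bond orders are of Wiberg's kind, in the IAO basis and the charges are IAO charges, at B3LYP-D3(BJ)/def2-SVP. In those terms C5-C9 stands at 36% of its change in bond order at the transition state, and N6-C2 stands at 17% of its change in bond order. We also note that on average the two forming bonds stand at 27% of their change in bond order. As to where the saddle point lies on the path, the blind forecast that the transition state would be early holds: the transition state is early.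

What passes between the two molecules at that point? In the calculation partner A has given up 0.22 e of charge at the transition state. The frontier orbitals go on the board beside it: the gap from the HOMO of partner A to the LUMO of partner B at B3LYP-D3(BJ)/def2-SVP, 3.3 eV, is smaller than the gap from the HOMO of partner B to the LUMO of partner A at B3LYP-D3(BJ)/def2-SVP, 6.1 eV.

The energy is what remains. The convention for what we write down: the level is ωB97M-V/def2-TZVP//B3LYP-D3(BJ)/def2-SVP in the gas phase and the energies are given in electronic energy, unless something else is named; a barrier is counted from the complex of the two partners. At the far end of the path the calculation gives a reaction energy of -37.3 kcal/mol in electronic energy between the minima at the two ends of the path at ωB97M-V/def2-TZVP//B3LYP-D3(BJ)/def2-SVP in the gas phase. For the climb itself, we have several functionals on the same structures: keeping the structures of the saddle point and of the minima on both sides as B3LYP-D3(BJ)/def2-SVP gave them, the barrier in electronic energy above the complex of the two partners in the gas phase is 5.6 kcal/mol at B3LYP-D3(BJ)/def2-SVP, 7.8 kcal/mol at M06-2X/def2-TZVP, 4.2 kcal/mol at PBE0-D3(BJ)/def2-SVP, 6.8 kcal/mol at ωB97X-D/6-311+G(d,p) and 6.9 kcal/mol at ωB97M-V/def2-TZVP. Concerning that height, the blind forecast of 11.0 kcal/mol for the barrier in electronic energy above the complex of the two partners at ωB97M-V/def2-TZVP//B3LYP-D3(BJ)/def2-SVP in the gas phase was 4.1 kcal/mol too high.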